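I look at the groups on the reacting atoms in the reaction as drawn, `C[C:3](/[CH:5]=[CH:8]\[CH:11]=[C:4](\C#N)[CH:2]=[CH2:7])=[CH2:6]>>C/[C:3]1=[CH:5]/[CH:8]=[CH:11]\[C:4](C#N)=[CH:2]/[CH2:7][CH2:6]1`. C7 and C6 are the two methylene ends of the chain, and neither carries a substituent. C3, the neighbour of C6, carries a methyl group. C2, the neighbour of C7, carries a hydrogen, and the cyano group sits on C4, the next atom inward. I count along the chain of eight carbons: four double bonds alternate with three single bonds.

Now I read across the arrow. C7-C6 forms, and that is the one new sigma bond. C3-C6 and C7-C2 drop to single bonds. C8-C5 and C4-C11 drop to single bonds as well. C5-C3, C11-C8 and C2-C4 each rise to a double bond. The product is a ring of eight carbons with three double bonds. The methyl group stays on C3 and the cyano group stays on C4, and both of those atoms are now ring atoms.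

As drawn, from left to right, this step is an 8 pi electrocyclic ring closure of an octatetraene. The barrier is counted from the lowest conformer of the tetraene; the reactant end of the computed path is a coiled form of the chain that lies above that conformer, so the small height over that end is not the barrier of the reaction.

I have three questions. How high is the barrier? From where do I count it? What happens to the height when the same structures go to another level?

I fix the convention for the energies: unless the sentence names something else, read every energy as electronic energy at ωB97M-V/def2-TZVP on geometries from B3LYP-D3(BJ)/def2-SVP in the gas phase and every barrier as measured from the reactant at its lowest located minimum. The saddle point of this closure stands at a barrier of 14.4 kcal/mol above the reactant at its lowest located minimum, in electronic energy at ωB97M-V/def2-TZVP//B3LYP-D3(BJ)/def2-SVP in the gas phase.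

I move to the second starting point. The same saddle point also carries a barrier of 4.7 kcal/mol above the minimum at the reactant end of the path, in electronic energy at ωB97M-V/def2-TZVP//B3LYP-D3(BJ)/def2-SVP in the gas phase.

Next I hold the structures still and change the method alone. Keeping the structures of the saddle point and of the minima on both sides as B3LYP-D3(BJ)/def2-SVP gave them, the barrier in electronic energy above the reactant at its lowest located minimum in the gas phase is 11.3 kcal/mol at B3LYP-D3(BJ)/def2-SVP, 13.9 kcal/mol at B3LYP/6-31G(d), 13.1 kcal/mol at ωB97X-D/6-311+G(d,p) and 14.4 kcal/mol at ωB97M-V/def2-TZVP.

I take the shifts one at a time. With B3LYP-D3(BJ)/def2-SVP as the reference, B3LYP/6-31G(d)//B3LYP-D3(BJ)/def2-SVP gives a barrier, counted from the reactant at its lowest located minimum, that is 2.6 kcal/mol higher, in electronic energy in the gas phase. I keep the same reference for the next one. With B3LYP-D3(BJ)/def2-SVP as the reference, ωB97X-D/6-311+G(d,p)//B3LYP-D3(BJ)/def2-SVP gives a barrier, counted from the reactant at its lowest located minimum, that is 1.8 kcal/mol higher, in electronic energy in the gas phase.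

That leaves the ring at the end of the step. The closure has a reaction energy that comes to -23.7 kcal/mol between the minima at the two ends of the path, in electronic energy at B3LYP-D3(BJ)/def2-SVP in the gas phase. It also has a reaction energy that comes to -27.2 kcal/mol between the minima at the two ends of the path, in electronic energy at ωB97M-V/def2-TZVP//B3LYP-D3(BJ)/def2-SVP in the gas phase.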